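Which way round does `[CH:2]#[N+:1][CH2-:4]` add across the triple bond of `[CH:8]#[C:7]c1cccnc1`, and what sets the two transition states apart?

Both paths start from these two molecules, and on each path two new carbon-carbon bonds form. The three-atom chain runs C2, N1, C4: C2 is triply bonded to N1, N1 carries the formal positive charge, and the methylene carbon C4 carries the formal negative charge. In the alkyne, C7 bears the pyridine ring and C8 bears a hydrogen. The two chain ends C2 and C4 meet the two alkyne carbons. Each product has a five-membered ring with the pyridine ring as its substituent. C7-C8 is triple in the alkyne and double in each product, and N1-C2 likewise drops from triple to double.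

The fork lies in the orientation. C7 bears the substituent and C8 does not, so the two orientations give different molecules. Path 2 is drawn as `[CH:2]#[N+:1][CH2-:4].c1cncc([C:7]#[CH:8])c1>>c1cncc([C:7]2=[CH:8][CH2:4][N:1]=[CH:2]2)c1`. It forms C2-C7 and C4-C8. Path 1 is drawn as `[CH:2]#[N+:1][CH2-:4].c1cncc([C:7]#[CH:8])c1>>c1cncc([C:7]2=[CH:8][CH:2]=[N:1][CH2:4]2)c1`. It forms C2-C8 and C4-C7.

Three questions are open. How far have the new bonds come at each transition state? What barrier does each path have? Can one path be named on those barriers?

The new carbon-carbon bonds come next. Bond orders are Wiberg bond orders in the IAO basis and charges are IAO charges, at B3LYP-D3(BJ)/def2-SVP. C2-C7 has covered 16% of the way to its product bond order at the transition state of path 2, and C4-C8 has covered 23% of the way to its product bond order. The other orientation has its own pair of figures: C2-C8 has covered 22% of the way to its product bond order at the transition state of path 1, and C4-C7 has covered 17% of the way to its product bond order. Set beside each other, the transition state is early in both paths.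

Now the energies. Here the level is ωB97M-V/def2-TZVP//B3LYP-D3(BJ)/def2-SVP in the gas phase, energies are told in electronic energy and a barrier is measured from the separated molecules, save where something else is named. Placed side by side, the barrier in electronic energy above the separated molecules at ωB97M-V/def2-TZVP//B3LYP-D3(BJ)/def2-SVP in the gas phase on path 2, 9.0 kcal/mol, and that on path 1, 8.6 kcal/mol, are about the same. In the calculation, the barrier in electronic energy above the separated molecules at ωB97M-V/def2-TZVP//B3LYP-D3(BJ)/def2-SVP in the gas phase of path 1 and that of path 2 lie 0.4 kcal/mol apart, which counts as about the same. On the third question, path 1 and path 2 lie too close to name a winner. Turning to the products, the reaction energy in electronic energy between the separate, relaxed molecules of the two sides at ωB97M-V/def2-TZVP//B3LYP-D3(BJ)/def2-SVP in the gas phase on path 2, -94.9 kcal/mol, and that on path 1, -95.8 kcal/mol, are about the same.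

Which atoms tell the two transition states apart? Start with the ends of the three-atom chain: the two paths are about the same in the charge on C2 and the charge on C4, all at the transition state. Then turn to the alkyne carbons, the pair that carries the substituent on one side and the hydrogen on the other. Here the optimised structures show a charge of -0.04 e on C7 at the transition state of path 2 and a charge of -0.24 e on C8. In the other orientation, the pair shows a charge of -0.08 e on C7 at the transition state of path 1 and a charge of -0.20 e on C8.

A last comparison stays with the barriers: the barrier in electronic energy above the separated molecules at B3LYP-D3(BJ)/def2-SVP in the gas phase on path 2, 6.5 kcal/mol, is higher than that on path 1, 5.4 kcal/mol.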